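What can be read off the drawing before any energy is asked for? In `C[C@@H:5](c1cccnc1)/[CH:6]=[CH:7]\[CH:8]=[CH2:4]` the carbon C5 carries four different things: a methyl group, a pyridyl ring joined through its third position, the hydrogen H5, and the chain that begins at C6. That chain runs through C7 and C8 and ends at the methylene carbon C4. C5 is thus the saturated atom next to a diene, and C4 is the open end of that diene.

The product `C/[C:5](c1cccnc1)=[CH:6]\[CH:7]=[CH:8]/[CH3:4]` shows what has to happen. H5-C5 breaks and H5-C4 forms, so the hydrogen passes from one end of the five-carbon chain to the other. C5-C6 rises to a double bond, C6-C7 drops to a single bond, C7-C8 rises to a double bond, and C8-C4 drops to a single bond. C4 ends as a methyl group; C5 keeps its methyl and its pyridyl ring and now belongs to the diene.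

One hydrogen, one step, one saddle point. How high does it lie, and how much does that number depend on the level at which it is taken? A convention has to be fixed before either question can be put: what follows is electronic energy at B3LYP-D3(BJ)/def2-SVP in the gas phase wherever nothing else is named, with each barrier counted from the reactant at its lowest located minimum. That level also supplied the saddle point and the minima on both sides; every other level is a single point on those structures.

What does a change of level do to the climb? Going to the Minnesota level comes up as the next thing to know: set against B3LYP-D3(BJ)/def2-SVP, M06-2X/6-31G(d)//B3LYP-D3(BJ)/def2-SVP raises the barrier, counted from the reactant at its lowest located minimum, by 2.8 kcal/mol, both in electronic energy in the gas phase. And the range-separated level with its own basis set? Here, set against B3LYP-D3(BJ)/def2-SVP, ωB97X-D/6-311+G(d,p)//B3LYP-D3(BJ)/def2-SVP raises the barrier, counted from the reactant at its lowest located minimum, by 3.8 kcal/mol, both in electronic energy in the gas phase.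

With the shifts known, what are the heights themselves, level by level? In the computed results, keeping the structures of the saddle point and of the minima on both sides as B3LYP-D3(BJ)/def2-SVP gave them, the barrier in electronic energy above the reactant at its lowest located minimum in the gas phase is 32.7 kcal/mol at B3LYP-D3(BJ)/def2-SVP, 33.7 kcal/mol at B3LYP-D3(BJ)/6-31G(d), 35.5 kcal/mol at M06-2X/6-31G(d) and 36.5 kcal/mol at ωB97X-D/6-311+G(d,p).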